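Notes to self on one step: `c1ccc(-c2cc[n:3]cc2)cc1.[CH2:8]1[O:4][O:1]1>>c1ccc(-c2cc[n+:3]([O-:4])cc2)cc1.[CH2:8]=[O:1]`.

The forecaster thought of an oxygen atom passing from a three-membered peroxide ring to a pyridine nitrogen. The step drawn here, read from left to right, is an oxidation of a pyridine at nitrogen to its N-oxide by a dioxirane. Partner A is `c1ccc(-c2cc[n:3]cc2)cc1`, which bears N3, and partner B is `[CH2:8]1[O:4][O:1]1`, which bears O1, O4 and C8. Reading the drawing: the pyridine is a six-membered ring with a phenyl group opposite its nitrogen, and the dioxirane is a three-membered ring. N3-O4 forms, O4-O1 and O4-C8 break, and O1-C8 rises to a double bond.

The forecaster reasoned that the nitrogen lone pair would attack O4 along the axis of O4-O1 and push electron density into the antibonding orbital of that bond. It argued that the driving force should be large, with a weak oxygen-oxygen bond traded for a strong nitrogen-oxygen bond and a carbonyl double bond created. It concluded that so strongly exothermic a step should have an early transition state. The forecaster reasoned that the phenyl group should stabilise positive charge on nitrogen and lower the barrier slightly. It argued, mistakenly, that a parent ring with only hydrogens on C8 would be the most reactive of its family; dioxiranes with strongly electron-withdrawing groups on that carbon are more reactive. It judged that the gas phase would give no extra stabilisation of the charge separation and that this would keep the barrier from being very small. The forecaster concluded that the barrier should still be low. The forecaster pictured O4-O1 at the transition state as strongly stretched but still unbroken. It expected O4-C8 to lengthen only slightly from its ring value because the carbonyl should form late.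

Now to the calculation. Ground rules for the energies: the level is B3LYP-D3(BJ)/def2-TZVP//B3LYP-D3(BJ)/def2-SVP in the gas phase, the energies are given in electronic energy and a barrier is counted from the separated molecules, unless something else is named. The saddle point carries a single imaginary frequency of 448i cm-1. Between the two sides of the step stands a -33.2 kcal/mol reaction energy between the separate, relaxed molecules of the two sides, in electronic energy at B3LYP-D3(BJ)/def2-TZVP//B3LYP-D3(BJ)/def2-SVP in the gas phase.

Now the height of the climb. On the geometries optimised at B3LYP-D3(BJ)/def2-SVP, the saddle point's and those of the minima on both sides, the barrier in electronic energy above the separated molecules in the gas phase comes to 9.5 kcal/mol at B3LYP-D3(BJ)/def2-SVP, 12.6 kcal/mol at B3LYP/6-31G(d), 9.5 kcal/mol at B3LYP-D3(BJ)/6-31G(d), 15.6 kcal/mol at ωB97X-D/6-311+G(d,p) and 9.7 kcal/mol at B3LYP-D3(BJ)/def2-TZVP. The blind forecast of 10.0 kcal/mol for the barrier in electronic energy above the separated molecules at B3LYP-D3(BJ)/def2-TZVP//B3LYP-D3(BJ)/def2-SVP in the gas phase came out 0.3 kcal/mol too high, which counts as a hit. Turning to the two partners at the saddle point, the electronic distortion energy of partner A at B3LYP-D3(BJ)/def2-SVP in the gas phase, 1.5 kcal/mol, is smaller than that of partner B, 32.7 kcal/mol. Their mutual attraction comes to an electronic interaction energy of -24.8 kcal/mol between the two distorted partners at the transition state at B3LYP-D3(BJ)/def2-SVP in the gas phase.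

Next, the geometry. For the peroxide link the path starts from an O4-O1 distance of 1.49 Å at the reactant end of the path and reaches an O4-O1 distance of 1.94 Å at the transition state. The forecast of 1.95 Å for O4-O1 came out 0.01 Å too long, which counts as a hit. For the link between O4 and its carbon, the path goes from an O4-C8 distance of 1.38 Å at the reactant end of the path to an O4-C8 distance of 1.45 Å at the transition state. The forecast of 1.50 Å for O4-C8 came out 0.05 Å too long, which counts as a hit. On the nitrogen side the saddle point shows an N3-O4 distance of 1.78 Å, and the calculation has an N3-O4 distance of 1.27 Å at the product end of the path.

Then the electrons. For the vocabulary of this part, by bond order is meant the Wiberg bond order in the IAO basis, by charge the IAO charge, at B3LYP-D3(BJ)/def2-SVP. Between the partners, partner A has given up 0.48 e of charge at the transition state. What about the progress of each bond at the saddle point? N3-O4 stands at 41% of its change in bond order at the transition state, O4-O1 stands at 56% of its change in bond order, and O4-C8 stands at 14% of its change in bond order. Along the path O4-O1 changes before O4-C8. On average the three forming and breaking bonds stand at 37% of their change in bond order at the transition state. The blind forecast that the transition state would be early holds: the saddle point is early.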